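`C/[N+:1]([CH2-:4])=[CH:9]/[C:8](C)=O.FC(F)(F)[CH:2]=[CH2:5]>>C[N:1]1[CH2:4][CH2:5][C@H:2](C(F)(F)F)[C@H:9]1[C:8](C)=O`

`C/[N+:1]([CH2-:4])=[CH:9]/[C:8](C)=O.C[Se][CH:2]=[CH2:5]>>C[Se][C@@H:2]1[C@@H:9]([C:8](C)=O)[N:1](C)[CH2:4][CH2:5]1`

The pair shown is made of two reactions of a single class: from left to right as drawn, a 1,3-dipolar cycloaddition of an azomethine ylide to an alkene each time.

The trifluoromethyl member and the methylseleno member differ in a single group on C2 of the alkene: a trifluoromethyl group in the one, a methylseleno group in the other. The group is attached to C2 through its carbon in the trifluoromethyl member and through selenium in the methylseleno member. On the left-hand side of each reaction stand two molecules. One is the same in both members: the azomethine ylide, in which N1 carries a methyl group, the methylene end C4 and C9, and C9 carries an acetyl group through C8. The other is the alkene, with its double bond C2-C5 and a methylene end at C5. On the right-hand side stands one molecule, with a five-membered ring of N1, C4, C5, C2 and C9. Two bonds form, C9-C2 and C4-C5. C2-C5 drops to a single bond, and the carbon-nitrogen double bond at C9 is a single bond in the ring. The formal charges on N1 and C4 are gone. The changed group stands on C2 on both sides, directly on an atom whose bonds change.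

A difference of 1.0 kcal/mol or less is too close to call; above that, the lower reaction energy is the more negative or less positive one; the same structures, those optimised in the gas phase, are used in both media; the reaction energies compared are electronic ones, from the single level B3LYP-D3(BJ)/def2-SVP; one definition serves both members: right-hand side less left-hand side, taken between the separate, relaxed molecules of the two sides. For the reaction energy in the gas phase the calculation returns -54.6 kcal/mol for the trifluoromethyl member and -49.3 kcal/mol for the methylseleno member: a difference of 5.3 kcal/mol, and the trifluoromethyl member lies lower. The trifluoromethyl member has a reaction energy of -52.0 kcal/mol in a conductor-like polarizable continuum model of toluene, the methylseleno member one of -47.2 kcal/mol: the trifluoromethyl member is lower in reaction energy by 4.8 kcal/mol. The difference, the methylseleno member's reaction energy less the trifluoromethyl member's, is itself a reaction energy: that of a formal exchange, the methylseleno member's reaction run forwards and the trifluoromethyl member's run backwards. The step from the gas phase to the conductor-like model of toluene changes the reaction energy of the trifluoromethyl member by +2.6 kcal/mol and that of the methylseleno member by +2.1 kcal/mol; the difference between the two changes by 0.5 kcal/mol, from +5.3 kcal/mol to +4.8 kcal/mol. The count for this class covers 381 pairs built from 354 reactions: the median shift of a reaction energy is 2.3 kcal/mol in size, the median change of a difference 0.3 kcal/mol; eight in ten differences change by 0.5 kcal/mol or less; for the 298 pairs that can be ranked in the gas phase, the ranking in the conductor-like model of toluene is the same in 288, reversed in none and too close to call in 10; this pair was itself counted. Looking ahead to the next pair of this class, estimate the difference in the conductor-like model of toluene by the one in the gas phase; eight times out of ten the two lie within 0.5 kcal/mol; the lower member stays the lower in 288 of 298 pairs that can be ranked; one reaction energy alone shifts by 2.3 kcal/mol in the median, at least double the 0.3 kcal/mol of a difference; the counts compare one setting with the other and give no verdict on the continuum model. This pair: a change of 0.5 kcal/mol in the difference, within the 0.5 kcal/mol that covers eight pairs in ten; in the gas phase as in the conductor-like model of toluene, the lower reaction energy belongs to the trifluoromethyl member.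

How often such an estimate holds was counted on some computed cases of the class; for further cases it may hold less often.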